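`N#C[C:1](C#N)=[CH:4][CH2:7][N:9]=[N+:3]=[N-:8]>>N#C[C:1](C#N)([CH:4]=[CH2:7])[N:8]=[N+:3]=[N-:9]`

`C1CC1[C:1](C1CC1)=[CH:4][CH2:7][N:9]=[N+:3]=[N-:8]>>C1CC1[C:1](C1CC1)([N:8]=[N+:3]=[N-:9])[CH:4]=[CH2:7]`

As drawn, from left to right, either reaction is a [3,3]-sigmatropic shift of an allylic azide (Winstein rearrangement).

One change separates the two structures: the pair of groups on C1. The cyano member has two cyano groups there; the cyclopropyl member has two cyclopropyl rings, each a three-membered carbon ring bound to C1 through one of its carbons. Everything else is shared. Each reactant is an allylic azide: C1 is double-bonded to C4, C4 bears one hydrogen and is joined to the methylene carbon C7, and C7 carries the azide chain through N9, with N3 in the middle of that chain and N8 at its free end. In both reactions a new bond N8-C1 forms and the bond N9-C7 breaks. Along the carbon chain, C7-C4 rises to a double bond and C4-C1 drops to a single bond. The changed groups sit directly on a reacting atom: C1 gains the bond to N8. Each product has a saturated C1 bearing its two original groups, the azide chain attached through N8, and a vinyl group made of C4 and C7, with C7 as the methylene end. N9 is the free end of the azide chain in the product.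

No structure is optimised anew for the other kind of energy: geometries and harmonic frequencies are those of B3LYP-D3(BJ)/def2-SVP; the numbers compared are barriers at B3LYP-D3(BJ)/def2-SVP in the gas phase; which barrier is the lower is said only for gaps over 1.0 kcal/mol; a barrier means, for both members, the height above the reactant at its lowest located minimum; for the free energies every molecule counts as an ideal gas at 1 atm and 298.15 K.

For the cyano member the barrier in electronic energy is 32.3 kcal/mol, for the cyclopropyl member it is 24.0 kcal/mol; between the two lies a gap of 8.3 kcal/mol, the cyclopropyl member being the lower.

The cyano member's barrier stands at 32.3 kcal/mol and the cyclopropyl member's at 23.6 kcal/mol in free energy: the two lie 8.7 kcal/mol apart, and the cyclopropyl member has the lower barrier.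

With the change of the kind of energy the cyano member's barrier moves by 0.0 kcal/mol and the cyclopropyl member's by -0.4 kcal/mol; the cyclopropyl member's barrier less the cyano member's makes a gap of -8.3 kcal/mol before the change and of -8.7 kcal/mol after, a move of 0.4 kcal/mol.

Over 106 counted pairs, made of 82 reactions of this class, 0.1 kcal/mol is the median size of a barrier's move and 0.3 kcal/mol that of a gap's; eight of ten gaps move by 0.6 kcal/mol or less; counted over the 92 pairs whose gap is called in electronic energy: the same order in free energy in 87, the other order in none, too close to call in 5; the count holds this pair too.

For a further pair of this class, take the gap in electronic energy as the estimate of the gap in free energy, usually to within 0.6 kcal/mol; against a gap's 0.3 kcal/mol, a barrier's own median move is 0.1 kcal/mol: no more; how true the harmonic treatment is lies outside these numbers.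

Worked on this pair: a move of 0.4 kcal/mol, within the 0.6 kcal/mol that eight of ten keep; and the order stands: the lower barrier is the cyclopropyl member's in electronic energy and in free energy.

How often such an estimate holds was counted on some computed cases of the class; for further cases it may hold less often.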